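`COC(=O)[C:6]1=[CH:8][C@@H:5]2[C@@](C)(OC)C[C@H:7]1[O:9][C:3]2=O`

Of the bonds C5-C3, C7-O9, C5-C8, C6-C7, C8-C6 and O9-C3, which have to be broken, which change their order, and what barrier does the calculation give for `COC(=O)[C:6]1=[CH:8][C@@H:5]2[C@@](C)(OC)C[C@H:7]1[O:9][C:3]2=O>>COC(=O)[C:6]1=[CH:7]C[C@](C)(OC)[CH:5]=[CH:8]1.O=[C:3]=[O:9]`?

The step drawn here, read from left to right, is a retro-Diels-Alder loss of carbon dioxide from the bicyclic adduct of a 2-pyrone and an alkene.

The reactant `COC(=O)[C:6]1=[CH:8][C@@H:5]2[C@@](C)(OC)C[C@H:7]1[O:9][C:3]2=O` is a bicyclic lactone whose two bridgeheads are C5 and C7, each bearing one hydrogen. Three bridges of two atoms join them. One is C8 and C6, linked by a double bond, with one hydrogen on C8 and the methyl ester group on C6. Another is the lactone bridge: C3, which carries the carbonyl oxygen, is bonded to C5, and O9 is bonded to C7. The remaining bridge runs from C5 through a quaternary carbon bearing a methyl and a methoxy group, then through a methylene carbon to C7.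

Two bonds break, C5-C3 and C7-O9, and each of them ties a bridgehead to the lactone bridge. That bridge leaves as `O=[C:3]=[O:9]`. O9-C3 rises to a double bond. C5-C8 rises to a double bond, C6-C7 rises to a double bond, and C8-C6 drops to a single bond. What is new in `COC(=O)[C:6]1=[CH:7]C[C@](C)(OC)[CH:5]=[CH:8]1` is a conjugated diene in the six-membered carbon ring, with C5 and C7 each keeping one hydrogen at a double-bond end.

Barriers from the reactant at its lowest located minimum, in electronic energy, in the gas phase, on geometries optimised at B3LYP-D3(BJ)/def2-SVP.

This step's barrier reads 31.5 kcal/mol at B3LYP-D3(BJ)/def2-SVP and 29.2 kcal/mol at B3LYP-D3(BJ)/def2-TZVP, a move by -2.3 kcal/mol.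

Its class, 244 steps computed alike, has a median of -2.4 kcal/mol for that change, with eight of ten from -3.0 kcal/mol to -1.9 kcal/mol: this step lies inside that span.

For a next step of this class computed alike, add the class's median to its barrier at B3LYP-D3(BJ)/def2-SVP and allow 0.6 kcal/mol either way for the barrier at B3LYP-D3(BJ)/def2-TZVP: eight of ten or more of the counted steps lay inside.

If nothing is added, this step's barrier at B3LYP-D3(BJ)/def2-SVP is 2.3 kcal/mol off the one at B3LYP-D3(BJ)/def2-TZVP; adding the median gives 29.1 kcal/mol and leaves 0.1 kcal/mol: within the allowance.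

This step belongs to the 244 steps counted. On the same geometries the more reliable ωB97M-V/def2-TZVP gives this step a barrier of 37.9 kcal/mol.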